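Here is the starting structure: `C[C:4](C)([NH:8][C:7](N)=[CH2:2])[CH3:1]`. The forecaster pictured a hydrogen passed round a ring, with the molecule falling into two fragments and no stop on the way.

What can you read off the drawing yourself? The carbon C4 carries three methyl groups and the nitrogen N8. N8 is joined to C7, and C7 bears an amino group and the terminal methylene C2. Count round: C1, H1, C2, C7, N8, C4. That makes a ring of six atoms. The products are `[CH2:1]=[C:4](C)C` and `[H]/[N:8]=[C:7](\[CH3:2])N`. To get there, C2-H1 forms, C1-H1 breaks and C4-N8 breaks.

How did the forecaster come to a barrier? The forecaster reasoned that the three alkyl groups on C4 would steady a partial positive charge there as the bond to nitrogen stretches. It reasoned that the departing electron pair would be well accommodated on the nitrogen side with its second amino group. The forecaster thought that C2 would be a nucleophilic carbon, fed by two nitrogens, so that the hydrogen transfer would be assisted. Against this the forecaster weighed the cost of breaking a bond to hydrogen and a strong carbon-nitrogen bond within one cyclic arrangement. It expected the helping features to place the barrier beneath the range of a purely hydrocarbon case.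

And the geometry? The forecaster expected the carbon-nitrogen bond to stretch further than the hydrogen transfer advances, since it thought that cation-like character at C4 would be tolerated. The position of the transition state along the path was expected to be midway.

Now to the calculation, geometry at the start. At the beginning of the path it gives a C4-N8 distance of 1.49 Å at the reactant end of the path and a C1-H1 distance of 1.10 Å. At the saddle point the calculation gives 1.49 Å for C2-H1 and 1.34 Å for C1-H1 and 2.19 Å for C4-N8 at the transition state. For the hydrogen in flight, C1-H1 at the transition state, 1.34 Å, is shorter than C2-H1, 1.49 Å.

How far has each bond changed? A convention is needed here: by bond order is meant the Wiberg bond order in the IAO basis, by charge the IAO charge, at B3LYP-D3(BJ)/def2-SVP. The calculation finds that C4-N8 stands at 63% of its change in bond order at the transition state, and that C2-H1 stands at 40% of its change in bond order. For the bond that gives up the hydrogen, C1-H1 stands at 45% of its change in bond order. The calculation also gives a synchronicity of 0.86 at the transition state, and along the path the bonds change in one stage.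

Does charge pile up on C4? The calculation puts 0.16 e on C4 at the reactant end of the path and 0.13 e on C4 at the transition state. On the nitrogen it puts -0.38 e on N8 at the reactant end of the path and -0.51 e on N8 at the transition state.

Now you need an energy, and a convention with it: the level is ωB97M-V/def2-TZVP//B3LYP-D3(BJ)/def2-SVP in the gas phase and the energies are given in electronic energy, unless something else is named; a barrier is counted from the minimum at the reactant end of the path. The calculation gives a barrier of 50.8 kcal/mol in electronic energy above the minimum at the reactant end of the path at ωB97M-V/def2-TZVP//B3LYP-D3(BJ)/def2-SVP in the gas phase. Across the whole step it gives a reaction energy of 3.7 kcal/mol in electronic energy between the minima at the two ends of the path at ωB97M-V/def2-TZVP//B3LYP-D3(BJ)/def2-SVP in the gas phase.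

Go through the items one at a time. On the barrier: the blind forecast of 38.0 kcal/mol for the barrier in electronic energy above the minimum at the reactant end of the path at ωB97M-V/def2-TZVP//B3LYP-D3(BJ)/def2-SVP in the gas phase came out 12.8 kcal/mol too low. On the forming bond to hydrogen: the blind forecast of 1.45 Å for C2-H1 at the transition state came out 0.04 Å too short, which counts as a hit. On the breaking bond to nitrogen: the forecast of 2.00 Å for C4-N8 came out 0.19 Å too short. On the place of the saddle point along the path: the blind forecast that the transition state would be central holds: the transition state is central.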